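How high is the barrier for this hydride to reach its alkene? I turn to the drawing: `[CoH:1]<-1(<-[C-]#[O+])(<-[C-:2]#[O+])(<-[CH:5](=[CH2:6]1)CSc1n2cnc(c2cnn1)CC)<-[P:4](C)(C)c1ccccc1>>[Co:1](<-[C-:2]#[O+])(<-[P:4](C)(C)c1ccccc1)([CH2:6][CH2:5]CSc1nncc2c(ncn12)CC)<-[C-]#[O+]`. Arrows mark ligand atoms that lend electrons to the metal, and neighbouring carbons with arrows are held side-on as one unit. In the starting complex Co1 carries dimethylphenylphosphine and two carbon monoxide ligands. I also find H1 on Co1, and an alkene held through C5 and C6. C5 carries a side chain that ends in a fused heteroaromatic ring system with an ethyl group.

Now the change. In kind, the step is an insertion of an alkene into a cobalt-hydrogen bond that gives the linear alkyl. I track the bonds at the metal. C5-H1 forms while Co1-H1 and Co1-C5 turn into an agostic contact. Though it is not drawn, at the end H1 and C5 are still held by Co1, an agostic contact. I look at the phosphine next. At the start P4 stands beside H1 on Co1, and at the end it still stands beside H1. Before I read anything off, I fix the setting. The complex was taken as a singlet at all three points. OrbMol v2 (a neural network potential) supplied both energies and geometries; OrbMol v2 was fitted to ωB97M-V/def2-TZVPD, and a small network taught at this level on similar steps corrected energies and geometries alike. Forms with the ligands rearranged were not computed. No other reactive group of the molecule was tested. The other steps of the cycle were not calculated. Zero-point energy is not part of the electronic energies, while a hydrogen moves in this step.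

The forecaster saw the drawing, the kind of step, the method and a note on the starting form, and no number. The forecaster read the start as a crowded, electron-saturated hydride and judged that the metal would lose the alkene's donation and gain only a sigma bond to C6 in return. It reasoned that the new C5-H1 bond would pay for much of this, while a weak agostic contact or the distant sulfur would give the unsaturated product only partial relief, and it expected the step to run a little uphill. It judged that the carbon monoxide ligands made H1 less hydridic, that the electron-rich phosphine loosened the alkene's hold (probably a mistake, since such a donor increases back-donation, which tends to tighten that hold), and that the hydride would still migrate readily from a fairly weak metal-hydrogen bond. It took the main cost to be the turn of the alkene into the plane of the Co1-H1 bond, which gave up some back-donation and pushed the substituted end past the phosphine and carbonyl groups. It expected the sulfur-linked ring system to add only mild strain and settled on a moderate barrier. It pictured an advanced but tight saddle point with H1 bridging, Co1-H1 stretched only a little and C5-H1 still clearly longer than a finished bond.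

On to the numbers. Gas-phase electronic energy is meant, counted from the starting minimum. The path makes a climb of 11.4 kcal/mol to the saddle point. The path began from a single initial conformer. For the barrier the forecast came to 12.0 kcal/mol, 0.6 kcal/mol too high. The second minimum sits 2.0 kcal/mol above the first. For the end minus the start the guess, 2.0 kcal/mol, equals what was computed. From the second minimum I count a return barrier of 9.4 kcal/mol.

Then the lengths, starting with the moving hydrogen. C5-H1 is 1.63 Å at the saddle point and 1.17 Å in the product form. The guess for C5-H1 at the saddle, 1.62 Å, proved 0.01 Å too short. Co1-H1 is 1.47 Å in the reactant form, 1.50 Å at the saddle point and 1.74 Å in the product form. For Co1-H1 at the saddle the forecast was 1.52 Å, 0.02 Å too long. The alkene carbons come next. Co1-C5 is 2.05 Å in the reactant form, 2.09 Å at the transition state and 2.22 Å in the product form. Co1-C6 runs from 2.04 Å at the saddle point to 1.96 Å in the product form. C5-C6 is 1.40 Å in the reactant form, 1.41 Å at the saddle point and 1.50 Å in the product form. The alkene starts turned across the bond from Co1 to H1 and has not fully lined up at the saddle point. The phosphine and a carbonyl remain, and C2 belongs to that carbonyl. In the reactant form Co1-P4 is 2.16 Å, at the transition state 2.22 Å, in the product form 2.22 Å. Co1-C2 is 1.80 Å in the reactant form, 1.76 Å in the transition structure and 1.75 Å in the product form. Which carbon ends on cobalt was set by the drawing and not found by the calculation.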